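`C[C:4]1(C)[O:9][CH:8]=[C:1]1F`

What changes when this fluorinated four-membered ring opens?

Two methyl groups sit on C4, a fluorine sits on C1 and one hydrogen sits on C8 in the step as drawn: `C[C:4]1(C)[O:9][CH:8]=[C:1]1F>>C[C:4](C)=[C:1](F)[CH:8]=[O:9]`. The step drawn here, read from left to right, is a four-electron ring opening of a 2H-oxete.

On the left, the ring is made of O9, C8, C1 and C4, with a double bond between C8 and C1; O9 is bonded to both C4 and C8. On the right stands an open chain, an unsaturated aldehyde with C8 as its carbonyl carbon. Each pair of heavy ring atoms bonded on the right is already bonded on the left. C8-C1 drops to a single bond. O9-C8 rises to a double bond, and C1-C4 rises to a double bond. O9-C4 breaks, and this opens the ring.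

Electronic energies in the gas phase are used throughout; one set of geometries, optimised at B3LYP-D3(BJ)/def2-SVP, serves both levels; a reaction energy is the difference between the reactant and the product, each at its lowest located minimum. For this step the calculation gives a reaction energy of -32.5 kcal/mol at B3LYP-D3(BJ)/def2-SVP and of -27.4 kcal/mol at ωB97M-V/def2-TZVP; that is a shift of +5.1 kcal/mol. Among the 319 steps counted for this class, the median shift is +4.3 kcal/mol, with eight of ten between +2.6 kcal/mol and +5.8 kcal/mol; this step is among those counted and lies inside that span. For a further step of this class, the class's rule gives its reaction energy at ωB97M-V/def2-TZVP as the one at B3LYP-D3(BJ)/def2-SVP plus 4.3 kcal/mol, usually to within 1.7 kcal/mol, as far as that span reaches from the median; the margin is on the shift between the two levels alone, not on how accurate either level is. For this step the rule yields -32.5 kcal/mol plus 4.3 kcal/mol, that is -28.2 kcal/mol; at ωB97M-V/def2-TZVP the calculation gives -27.4 kcal/mol, 0.8 kcal/mol away, inside the margin.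

How often such an estimate holds was counted on some computed cases of the class; for further cases it may hold less often.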